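Notes to self, starting from the drawing: `CC[c:7]1nc[cH:9][n:3][n:1]1.Fc1cccc([C:8]#[CH:5])c1>>CC[c:7]1nc[cH:9][cH:5][c:8]1-c1cccc(F)c1.[N:3]#[N:1]`. The first molecule is a triazine, a six-membered ring with three nitrogens. Its C7 carries an ethyl group and has N1 and the unlabelled ring nitrogen as neighbours. Its C9 carries a hydrogen and has N3 and the unlabelled ring carbon as neighbours. N1 and N3 are bonded to each other, and neither carries a substituent. The other molecule is a terminal alkyne: C8 carries a phenyl ring with a fluorine meta to the alkyne, and C5 carries a hydrogen. The step drawn here, read from left to right, is a Diels-Alder reaction of a triazine or pyridazine with an alkyne in which dinitrogen leaves in the same kinetic step. From the saddle point the path followed at this level leads down to the aromatic ring and dinitrogen and passes the bicyclic adduct's geometry without stopping at a minimum. Now the bonds, by label. C7 and C9 stand opposite each other across the triazine ring, and the two alkyne carbons bridge them. Two bonds form, C7-C8 and C9-C5. Two bonds break, C7-N1 and N3-C9, and N1 and N3 leave the ring as dinitrogen, with N1-N3 as its triple bond. The triple bond C8-C5 becomes a bond of the new ring. New in `CC[c:7]1nc[cH:9][cH:5][c:8]1-c1cccc(F)c1` is a six-membered ring with one nitrogen, a pyridine. In this ring, C7 with its ethyl group is now bonded to C8 with its fluorophenyl ring, and C9 and C5, each bearing a hydrogen, are now bonded to each other. B3LYP-D3(BJ)/def2-SVP, gas phase, for energies, geometries and harmonic frequencies alike; in this class two molecules meet at the saddle point, and both barriers count from the separated molecules. A barrier with zero-point energy is the electronic barrier plus the change in the energy that vibrations retain at absolute zero. With zero-point energy the barrier of this step reads 19.1 kcal/mol, in electronic energy 18.5 kcal/mol: they differ by the correction, +0.6 kcal/mol. +0.8 kcal/mol is the median correction over 296 of the class's steps, and +0.5 kcal/mol to +1.1 kcal/mol holds four in five of them; the step told here lies inside that range. Once 0.8 kcal/mol was added, the electronic barrier came within the margin, 0.3 kcal/mol, of the barrier with zero-point energy in at least four of five counted steps; estimate a further step likewise. 18.5 kcal/mol plus 0.8 kcal/mol makes 19.3 kcal/mol; computed: 19.1 kcal/mol; the gap, 0.2 kcal/mol, lies inside the margin.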